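`C[c:4]1[n:11][n:7][cH:9][n:2][n:8]1.C[C:6](CO)=[CH2:3]>>C[C@@:4]12[N:11]=[N:7][C@@H:9]([N:2]=[N:8]1)[CH2:3][C@@:6]2(C)CO`

`C[c:4]1[n:11][n:7][cH:9][n:2][n:8]1.C[C:6](C)=[CH2:3]>>C[C@:4]12[N:11]=[N:7][C@H:9]([N:2]=[N:8]1)[CH2:3][C:6]2(C)C`

The pair shown is made of two reactions of a single class: each time, from left to right as drawn, a Diels-Alder reaction of an azine with an alkene or allene.

Both the hydroxymethyl member and the methyl member carry the same azine on the left-hand side: a six-membered ring of four nitrogens and two carbons, with one methyl group. Its ring atoms run C4, N11, N7, C9, N2, N8; the methyl group stands on C4, and C9 bears a hydrogen. Beside it stands an alkene with the double bond C6-C3: C3 is a methylene end, and C6 carries a methyl group and the group that varies. The right-hand side of each member is one bicyclic molecule with C4 and C9 as bridgeheads, linked through three bridges: N11-N7, N8-N2 and C6-C3. Two bonds are new there: C4-C6 forms and C9-C3 forms. Nothing breaks as drawn. C6-C3 drops to a single bond, C4-N8, C4-N11, N2-C9 and N7-C9 are drawn as single bonds, and N8-N2 and N11-N7 as double bonds. The one changed group: a hydroxymethyl group in the hydroxymethyl member, a second methyl group in the methyl member. It sits on C6 on both sides, directly on an atom whose bonds change, and on the right-hand side C6 is bonded to C4. In the hydroxymethyl member the oxygen is bonded to the group's carbon, off C6 itself.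

Lower means more negative or less positive, and a lower member is named only where the two differ by more than 1.0 kcal/mol; the four numbers rest on the structures optimised at B3LYP-D3(BJ)/def2-SVP; only the level changes; the reaction energies stay electronic and in the gas phase; a reaction energy is, for both members, the difference between the separate, relaxed molecules of the two sides, left-hand side subtracted from right-hand side.

At B3LYP/def2-SVP the reaction energy of the hydroxymethyl member is -11.5 kcal/mol and that of the methyl member -9.0 kcal/mol; the two differ by 2.5 kcal/mol, with the hydroxymethyl member the lower.

For the reaction energy at B3LYP-D3(BJ)/def2-SVP the calculation returns -23.1 kcal/mol for the hydroxymethyl member and -19.8 kcal/mol for the methyl member, so that the hydroxymethyl member lies 3.3 kcal/mol lower.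

The difference, the methyl member's reaction energy less the hydroxymethyl member's, is itself a reaction energy: that of a formal exchange, the methyl member's reaction run forwards and the hydroxymethyl member's run backwards.

The shifts from B3LYP/def2-SVP to B3LYP-D3(BJ)/def2-SVP are -11.6 kcal/mol (the hydroxymethyl member) and -10.8 kcal/mol (the methyl member); the difference reads +2.5 kcal/mol at B3LYP/def2-SVP and +3.3 kcal/mol at B3LYP-D3(BJ)/def2-SVP and so changes by 0.8 kcal/mol.

The count for this class covers 319 pairs built from 277 reactions: by size, reaction energies shift by 10.3 kcal/mol in the median and differences change by 1.0 kcal/mol; eight in ten differences change by no more than 2.0 kcal/mol; ranking is possible at B3LYP/def2-SVP for 261 pairs: at B3LYP-D3(BJ)/def2-SVP the ranking comes out the same in 209, opposite in 1, too close to call in 51; this pair was itself counted for the class.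

On a further pair from this class, the difference at B3LYP/def2-SVP serves as the estimate at B3LYP-D3(BJ)/def2-SVP, to within 2.0 kcal/mol eight times out of ten; in 209 of the 261 ranked pairs the lower member stays the same; a difference changes by 1.0 kcal/mol in the median, a reaction energy on its own shifts by 10.3 kcal/mol: at least twice as much; the counts compare one setting with the other and give no verdict on either level.

Carried over unchanged, this pair's difference would be off by 0.8 kcal/mol, within the 2.0 kcal/mol allowed; at B3LYP/def2-SVP as at B3LYP-D3(BJ)/def2-SVP, the lower reaction energy belongs to the hydroxymethyl member.

How often such an estimate holds was counted on some computed cases of the class; for further cases it may hold less often.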